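What the forecaster could see was the drawing of the step and the bonds that change; what it could not see was any number from the calculation. The drawing is this: `Br/[CH:5]=[CH:4]/[CH:6]=[CH2:9].COC(=O)[C:7](CO)=[CH2:1]>>COC(=O)[C@@:7]1(CO)[C@@H:5](Br)[CH:4]=[CH:6][CH2:9][CH2:1]1`.

The step drawn here, read from left to right, is a Diels-Alder reaction.

Partner A is `[CH2:9]=[CH:6]/[CH:4]=[CH:5]/Br`, which bears C4, C5, C6 and C9, and partner B is `[CH2:1]=[C:7](CO)C(=O)OC`, which bears C1 and C7.

Read the two molecules as a chemist would. Partner A is a chain of four carbons with the bromine on C5 at one end and a methylene end at C9. Partner B has a methylene end at C1, and its other alkene carbon, C7, carries the ester group and a hydroxymethyl group. C9-C1 forms and C5-C7 forms, so a ring of six carbons closes. C6-C4 rises to a double bond, while C9-C6, C4-C5 and C1-C7 each drop to a single bond.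

The forecaster reasoned that C5-C7 should lag, since it would link two substituted carbons. The forecaster expected C9-C1 to form ahead and to be noticeably shorter at the transition state. It reasoned that polarization by the ester group would favour attack on C1 first. The forecaster thought a single ester group would activate the alkene. It judged that the quaternary centre being built at C7 and the bromine on C5 would each cost something in the barrier. The forecaster judged that the new ring would still be far from its final shape at the transition state, and it expected an early position on the way to product.

The calculated path is the endo one, and the reacting atoms form a ring of six atoms at the transition state. That saddle point has a single imaginary frequency of 507i cm-1, and the path has a single stage.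

Take the bond between the two methylene ends: the optimised structure has a C9-C1 distance of 1.97 Å at the transition state, set beside a C9-C1 distance of 1.53 Å at the product end of the path. The blind forecast of 2.15 Å for C9-C1 at the transition state proved 0.18 Å too long.

The other new bond joins the carbon bearing bromine to the carbon bearing the ester group, and here the computed structure has a C5-C7 distance of 2.71 Å, with a C5-C7 distance of 1.54 Å at the product end of the path to compare. The blind forecast of 2.45 Å for C5-C7 at the transition state proved 0.26 Å too short.

How far have the bonds come? Charges are IAO charges and bond orders are Wiberg bond orders in the IAO basis, at B3LYP-D3(BJ)/def2-SVP. The two new bonds stand at C9-C1 with a bond order of 0.52 at the transition state and C5-C7 with a bond order of 0.19. In the chain of partner A the saddle point has C6-C4 with a bond order of 1.35, C9-C6 with a bond order of 1.40 and C4-C5 with a bond order of 1.56. The old double bond of partner B has C1-C7 with a bond order of 1.39. C9-C1 has made 51% of its change in bond order, and C5-C7 has made 20% of its change in bond order. The two forming bonds have made 35% of their change in bond order on average. The blind forecast that the transition state would be early holds: this is an early transition state.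

C9-C1 is further along than C5-C7 at the transition state, and along the path C9-C1 changes before C5-C7. In the motion across the saddle point, of the stretching of the two forming bonds in the imaginary mode, C9-C1 makes up 91%.

Charge moves between the molecules as well: partner A has given up 0.11 e of charge at the transition state, and partner B has taken up 0.11 e of charge at the transition state. The methylene end C9 carries -0.28 e on C9 at the reactant end of the path, then -0.24 e on C9 at the transition state.

Now the energy. What follows is enthalpy at M06-2X/def2-TZVP on geometries from B3LYP-D3(BJ)/def2-SVP in the gas phase, with each barrier counted from the separated molecules, wherever nothing else is named. Getting the two molecules into their saddle-point shapes has a price, and the electronic distortion energy of partner B at B3LYP-D3(BJ)/def2-SVP in the gas phase, 12.6 kcal/mol, is smaller than that of partner A, 16.9 kcal/mol. The 16.9 kcal/mol of electronic energy to distort partner A, the 12.6 kcal/mol of electronic energy to distort partner B and the electronic interaction energy of -21.7 kcal/mol between them add up to the barrier of 7.8 kcal/mol in electronic energy above the separated molecules at B3LYP-D3(BJ)/def2-SVP in the gas phase. Over the whole step, the calculation has a reaction energy of -41.3 kcal/mol at M06-2X/def2-TZVP//B3LYP-D3(BJ)/def2-SVP in the gas phase, in enthalpy, between the separate, relaxed molecules of the two sides. To get there, the step has to clear a 17.0 kcal/mol barrier at M06-2X/def2-TZVP//B3LYP-D3(BJ)/def2-SVP in the gas phase, in enthalpy, above the separated molecules. The blind forecast of 22.0 kcal/mol for the barrier in enthalpy above the separated molecules at M06-2X/def2-TZVP//B3LYP-D3(BJ)/def2-SVP in the gas phase proved 5.0 kcal/mol too high.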